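The bonds at stake in `CC(=O)[N-:5]/[N+:2](C)=[N:9]/C.C[Se][CH:3]=[CH2:1]>>C[Se][C@@H:3]1[N:5](C(C)=O)[N:2](C)[N:9](C)[CH2:1]1` are N9-C1 and N5-C3, the two that form. The new bond from N9 goes to the methylene end C1, and the new bond from N5 goes to C3, the carbon that carries the methylseleno group. In the same step N9-N2 drops to a single bond, and C1-C3 drops to a single bond. The chain N5, N2, N9 of the first reactant carries an acetyl group on N5 and a methyl group on each of N2 and N9; formally, N5 is negative and N2 positive. The product contains a ring of five atoms: C3, N5, N2, N9 and C1.

As drawn, from left to right, this step is a 1,3-dipolar cycloaddition of an azimine to an alkene.

At the saddle point the reacting atoms form a ring of five atoms, and the arrangement is endo with respect to the methylseleno group. The saddle point and the minima on both sides were optimised at B3LYP-D3(BJ)/def2-SVP in the gas phase; each other level discussed here is a single point on those geometries. How high is the barrier for this saddle point, and what does each level give for it? What reaction energy belongs to each level? Barriers are counted from the separated molecules; unless something else is named they are given in electronic energy, in the gas phase, at B3LYP-D3(BJ)/def2-SVP. For the optimised structures, the calculation finds a 1.6 kcal/mol barrier in electronic energy above the separated molecules at B3LYP-D3(BJ)/def2-SVP in the gas phase. The two partners also form a complex, and from that starting point the calculation has a 12.1 kcal/mol barrier in electronic energy above the complex of the two partners at B3LYP-D3(BJ)/def2-SVP in the gas phase. Counted from the complex of the two partners the barrier in electronic energy at B3LYP-D3(BJ)/def2-SVP in the gas phase is 10.5 kcal/mol higher than counted from the separated molecules. One caution: in a basis of this size each partner borrows the other's basis functions once the two are close, which lowers the complex and the transition state by a few kcal/mol against the separated molecules (basis-set superposition).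

Now the two single-point levels, taken in turn. The first yields a 12.2 kcal/mol barrier in electronic energy above the separated molecules at B3LYP/6-31G(d)//B3LYP-D3(BJ)/def2-SVP in the gas phase. The second yields a 4.1 kcal/mol barrier in electronic energy above the separated molecules at M06-2X/6-31G(d)//B3LYP-D3(BJ)/def2-SVP in the gas phase.

The other end of the path is the product `C[Se][C@H]1CN(C)N(C)N1C(C)=O`, and the same three levels apply to it. The optimised structures carry a reaction energy in electronic energy between the separate, relaxed molecules of the two sides at B3LYP-D3(BJ)/def2-SVP in the gas phase that comes to -45.3 kcal/mol. The first single-point level brings a reaction energy in electronic energy between the separate, relaxed molecules of the two sides at B3LYP/6-31G(d)//B3LYP-D3(BJ)/def2-SVP in the gas phase that comes to -35.1 kcal/mol. The second brings a reaction energy in electronic energy between the separate, relaxed molecules of the two sides at M06-2X/6-31G(d)//B3LYP-D3(BJ)/def2-SVP in the gas phase that comes to -52.5 kcal/mol.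

Each single-point barrier can now be set against the barrier from the level of the optimisation. For the first single-point level, in electronic energy in the gas phase, the change from B3LYP-D3(BJ)/def2-SVP to B3LYP/6-31G(d)//B3LYP-D3(BJ)/def2-SVP raises the barrier, counted from the separated molecules, by 10.5 kcal/mol. For the second, in electronic energy in the gas phase, the change from B3LYP-D3(BJ)/def2-SVP to M06-2X/6-31G(d)//B3LYP-D3(BJ)/def2-SVP raises the barrier, counted from the separated molecules, by 2.5 kcal/mol. Outside that comparison, ωB97M-V/def2-TZVP, which benchmarks usually find more accurate, gives this step a barrier of 8.9 kcal/mol above the separated molecules and a reaction energy of -46.8 kcal/mol on the same geometries.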